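In `CC(C)O[C:8]1=[C:9](C(F)(F)F)[CH2:7][N:4]=[N:1][CH2:5]1>>CC(C)O[C:8]([C:9](C(F)(F)F)=[CH2:7])=[CH2:5].[N:4]#[N:1]`, what becomes of C7-N4 and C5-N1, and which bonds appear in their place?

The step drawn here, read from left to right, is a retro-Diels-Alder loss of dinitrogen from a 3,6-dihydropyridazine to a diene.

Let us take it patiently, one molecule at a time. The reactant is a six-membered ring with two neighbouring nitrogen atoms joined by a double bond and with one carbon-carbon double bond. N4 is bonded to C7 and N1 to C5, and each of these two carbons is a methylene carbon with two hydrogens. C7 is joined to C9, C5 is joined to C8, and C8 and C9 share the carbon-carbon double bond. C9 carries the trifluoromethyl group, and C8 carries the isopropoxy group through its oxygen.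

Both C7-N4 and C5-N1 break, which opens the ring at two places and frees N1 and N4 as one small molecule, dinitrogen. N1-N4, a double bond in the ring, is a triple bond in that product. The other product is an open chain of four carbons in the order C7, C9, C8, C5, with C7 and C5 as its two methylene ends. In this diene, C7-C9 rises to a double bond and C8-C5 rises to a double bond, while C9-C8 drops to a single bond.

The comparison is of electronic energies in the gas phase; one set of geometries, optimised at B3LYP-D3(BJ)/def2-SVP, serves both levels; a reaction energy is the difference between the separate, relaxed molecules of the two sides. The reaction energy of this step is -40.1 kcal/mol at M06-2X/def2-TZVP, -38.3 kcal/mol at ωB97M-V/def2-TZVP: the reaction energy shifts by +1.8 kcal/mol. For this class (345 counted steps), the shift has a median of +1.1 kcal/mol, eight of ten from +0.6 kcal/mol to +1.8 kcal/mol; this step is among those counted and lies at the upper end of that span. As to a further step of the class, add 1.1 kcal/mol to the value at M06-2X/def2-TZVP, and the result estimates that step's reaction energy at ωB97M-V/def2-TZVP, give or take 0.7 kcal/mol (how far that span reaches from its median); the margin tells how well the one level can stand in for the other in this class, not how accurate either is. Applied to this step, the rule turns -40.1 kcal/mol into -39.0 kcal/mol (plus 1.1 kcal/mol); at ωB97M-V/def2-TZVP the calculation gives -38.3 kcal/mol; the difference, 0.7 kcal/mol, is inside the margin.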